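Let us start with what sits on the reacting atoms in `C[CH:1]=[CH2:7].C[CH:4](CN)[CH3:2]>>C[CH2:1][CH3:7].C[C:4](CN)=[CH2:2]`. On the left we have two molecules. In `[CH2:7]=[CH:1]C`, C1 carries a methyl group and one hydrogen, and it is doubly bonded to C7, a terminal methylene. In `C[CH:4]([CH3:2])CN`, C4 carries H4, a methyl group, an aminomethyl group and C2, and C2 is a methyl carbon with H2 among its three hydrogens. The nitrogen stands one carbon away from C4 and has no label. On the right, C1 and C7 are joined by a single bond in `CCC`, and C4 is doubly bonded to C2 in `[CH2:2]=[C:4](C)CN`, with the methyl and aminomethyl groups still on C4.

The labels let us follow each hydrogen: H4 travels from C4 to C1, and H2 travels from C2 to C7. We write the bonds on the board in two columns. C1-H4 and C7-H2 form, while C4-H4 and C2-H2 break. C4-C2 rises to a double bond and C1-C7 drops to a single bond. At the transition state the reacting atoms make a ring of six: C1, H4, C4, C2, H2, C7.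

What would one expect from these structures alone? The forecaster reasoned that strong, unpolarized carbon-hydrogen bonds would make this transfer far less facile than one from a heteroatom. It argued that two such bonds would have to stretch at once against a double bond that must partly break, and it guessed a figure for the barrier from that. The forecaster judged C4-H4 a tertiary bond and C2-H2 a primary one. It reasoned that the tertiary bond would be the weaker and would stretch first. H4 would then reach C1 ahead of H2 reaching C7. The forecaster expected a step close to thermoneutral. It reasoned that the transition state would sit near the midpoint of the path. It expected no hidden intermediate. The second hydrogen should follow continuously, in one stage.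

Now we turn to the calculation. Before we walk the path from the reactant end, we fix our terms. What follows is electronic energy at B3LYP-D3(BJ)/def2-SVP in the gas phase wherever nothing else is named, with each barrier counted from the complex of the two partners. By bond order is meant the Wiberg bond order in the IAO basis.

What is there to look at on the way up? We keep four bonds in view from here on, always in the same sequence: C1-H4, C7-H2, C4-H4, C2-H2. We read their lengths and bond orders at a point near the start of the stretch. 3% into the stretch of the path in which the bonds change, the electronic energy at B3LYP-D3(BJ)/def2-SVP in the gas phase stands at 17.9 kcal/mol above the complex of the two partners; C1-H4 is 1.84 Å long (bond order 0.06), C7-H2 is 2.01 Å long (0.04), C4-H4 is 1.09 Å long (0.87), C2-H2 is 1.10 Å long (0.92).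

Where along the path does the highest point lie? The transition state comes at 55% of the stretch of the path in which the bonds change. What do the same four bonds look like there? 55% into the stretch of the path in which the bonds change, the electronic energy at B3LYP-D3(BJ)/def2-SVP in the gas phase stands at 46.3 kcal/mol above the complex of the two partners; C1-H4 is 1.33 Å long (bond order 0.51), C7-H2 is 1.44 Å long (0.42), C4-H4 is 1.43 Å long (0.41), C2-H2 is 1.33 Å long (0.53). On the position of this saddle point: the blind forecast that the transition state would be central holds: judged by how far the bond changes have come, the transition state is central.

How high is it? The calculation arrives at a barrier of 46.3 kcal/mol in electronic energy above the complex of the two partners at B3LYP-D3(BJ)/def2-SVP in the gas phase. Beside it stands a barrier of 53.9 kcal/mol in electronic energy above the complex of the two partners at ωB97M-V/def2-TZVP//B3LYP-D3(BJ)/def2-SVP in the gas phase. The blind forecast of 55.0 kcal/mol for the barrier in electronic energy above the complex of the two partners at B3LYP-D3(BJ)/def2-SVP in the gas phase lies 8.7 kcal/mol over the calculated value.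

Do the bonds move one at a time, or in pairs? Along the path C1-H4 and C7-H2 change together, and along the path C4-H4 and C2-H2 change together. How do C4-H4 and C7-H2 compare across the ring? C4-H4 reaches half of its change at 53% of the stretch of the path in which the bonds change. C7-H2 reaches half of its change at 57% of that stretch. The blind forecast that C4-H4 would change before C7-H2 along the path stays open: the calculation does not settle it.

What form does the whole path take? The forecast that the path would run in one stage holds: along the path the bonds change in one stage.

We take one more look at the four bonds, on the far side of the saddle point. 74% into the stretch of the path in which the bonds change, the electronic energy at B3LYP-D3(BJ)/def2-SVP in the gas phase stands at 30.1 kcal/mol above the complex of the two partners; C1-H4 is 1.12 Å long (bond order 0.82), C7-H2 is 1.12 Å long (0.82), C4-H4 is 1.68 Å long (0.12), C2-H2 is 1.68 Å long (0.14). At 74% of that stretch the path is not yet at its end: the energy there lies 31.7 kcal/mol above the minimum at the product end of the path. The step has a reaction energy in electronic energy between the minima at the two ends of the path at B3LYP-D3(BJ)/def2-SVP in the gas phase that comes to -1.6 kcal/mol.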